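Start with what is drawn. The azide `CC(C)(C)[N:5]=[N+:2]=[N-:3]` carries a tert-butyl group on N5; next along the chain comes the central nitrogen N2 with its formal positive charge, and the chain ends in N3 with its formal negative charge. The alkene partner is acrylamide, `[CH2:4]=[CH:7]C(N)=O`. Its unsubstituted methylene end is C4, and C7 is the carbon that bears the primary amide group. With labels the whole step is `CC(C)(C)[N:5]=[N+:2]=[N-:3].NC(=O)[CH:7]=[CH2:4]>>CC(C)(C)[N:5]1[N:2]=[N:3][C@H:7](C(N)=O)[CH2:4]1`.

The product `CC(C)(C)[N:5]1[CH2:4][C@@H:7](C(N)=O)[N:3]=[N:2]1` is a five-membered ring with three nitrogens in a row and two carbons. To get there, the substituted nitrogen joins the methylene end, so N5-C4 forms. The terminal nitrogen joins the carbon next to the amide, so N3-C7 forms. Inside the alkene, C4-C7 drops to a single bond, and inside the azide N5-N2 drops to a single bond, while the formal charges on N2 and N3 are gone in the ring as drawn. C7 ends up as a stereocentre holding the amide group. In the calculation the reacting atoms N5, N2, N3, C7 and C4 form a ring of five atoms, and the acrylamide is s-cis.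

That leaves a synthetic chemist with some plain questions. How high is the barrier? Where on the path does the top lie? How far apart are the atoms of the two new bonds at the start of the stretch, and how far have these bonds come once the top is passed? Does the path run through in one go, or is there a stop on the way?

Two conventions have to be fixed for these questions. On energies, what follows is electronic energy at B3LYP-D3(BJ)/def2-SVP in the gas phase wherever nothing else is named, with each barrier counted from the complex of the two partners. On the bonds, by bond order is meant the Wiberg bond order in the IAO basis, by charge the IAO charge.

Look at the reactant end of the path, and there at the two gaps between the azide nitrogens and the alkene carbons: at 3% of the stretch of the path in which the bonds change the electronic energy at B3LYP-D3(BJ)/def2-SVP in the gas phase is 6.5 kcal/mol above the complex of the two partners, with N5-C4 at 2.50 Å (bond order 0.07), N3-C7 at 2.70 Å (0.04).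

The next thing to look for is the top of the hill. According to the calculation, the transition state lies at 46% of the stretch of the path in which the bonds change, and judged by how far the bond changes have come, the transition state is early. The height is the number that matters to anyone planning this cycloaddition, and the path's own level gives a barrier in electronic energy above the complex of the two partners at B3LYP-D3(BJ)/def2-SVP in the gas phase that comes to 16.7 kcal/mol. Single-point energies on the same geometries give a barrier in electronic energy above the complex of the two partners at ωB97M-V/def2-TZVP//B3LYP-D3(BJ)/def2-SVP in the gas phase that comes to 19.5 kcal/mol.

What about a stop along the way? As computed, the path has a single stage. How do the two new bonds pace themselves? For the bond at the methylene end, N5-C4 reaches half of its change at 52% of the stretch of the path in which the bonds change; for the bond at the amide-bearing carbon, N3-C7 reaches half of its change at 59% of that stretch.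

Finally, move past the top toward the ring and look again at the same two distances and bond orders, now on the product side: at 73% of the stretch of the path in which the bonds change the electronic energy at B3LYP-D3(BJ)/def2-SVP in the gas phase is 6.0 kcal/mol above the complex of the two partners, with N5-C4 at 1.74 Å (bond order 0.77), N3-C7 at 1.94 Å (0.66).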